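Given `C1CC[CH:5]=[N+:9]([O-:1])C1.COC(=O)[C:3]#[N:7]>>COC(=O)[C:3]1=[N:7][C@@H:5]2CCCC[N:9]2[O:1]1`, which bonds have to be made and which have to be broken, by atom label?

The step drawn here, read from left to right, is a 1,3-dipolar cycloaddition of a nitrone to a cyano group.

Two bonds have to be made: C5-N7 and O1-C3. Each joins an atom of one molecule on the left to an atom of the other. Nothing on the left is drawn as cut apart completely; what goes is multiple bonding. C5-N9, a double bond in the nitrone, drops to a single bond. N7-C3, a triple bond in the cyano group, is drawn as a double bond on the right.

Now the molecules themselves. The nitrone is a six-membered ring of five carbons and N9. N9 bears a positive formal charge and carries O1, which bears a negative one. C5 is the ring carbon that is double-bonded to N9, and it has one hydrogen. In the other molecule, C3 bears a methyl ester group and N7 is the end atom of the cyano group.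

On the right stands a single molecule with no formal charges on N9 or O1. Its new ring has five atoms, O1, C3, N7, C5 and N9, and it shares C5-N9 with the six-membered ring of the nitrone, which makes the product a fused bicycle. C5 is a stereocentre in the product, drawn with one configuration.

Throughout this class two molecules become one; energies, geometries and harmonic frequencies alike come from B3LYP-D3(BJ)/def2-SVP, gas phase; for both reaction energies the reactant side's energy is taken off the product side's: a difference between the separate, relaxed molecules of the two sides; free energies are for ideal gases at 298.15 K, each species at 1 atm; the entropy term of a correction is minus that temperature times the change of entropy, so a loss of entropy gives it a plus sign. This step's reaction energy is -27.7 kcal/mol in electronic energy and -11.2 kcal/mol in free energy: a correction of +16.5 kcal/mol. One molecule is left where two moved and turned freely, their lost motion now vibration: the entropy term alone comes to +13.8 kcal/mol; the rest of the correction, +2.7 kcal/mol, is zero-point energy and thermal enthalpy. Over all 30,148 computed steps in which two molecules become one, whatever their class, none larger than 28 non-hydrogen atoms, +18.1 kcal/mol is the median correction, and from +16.0 kcal/mol to +19.8 kcal/mol lie four in five; so the rule by the count of molecules reads, for a step of no known class: its electronic reaction energy plus 18.1 kcal/mol, with 2.1 kcal/mol as the margin. The margin is too narrow for some kinds of joining, though, whose correction is only about 15 kcal/mol. Among 69 counted steps of this class the median correction is +16.5 kcal/mol; +15.8 kcal/mol to +17.2 kcal/mol holds four in five; this step's own correction lies inside that range. The reaction energy in free energy of a further step of this class is estimated as its electronic reaction energy plus 16.5 kcal/mol, the margin being 0.7 kcal/mol (how far that range reaches from its median: at least four in five of the counted steps stay within that margin); such a margin covers the correction alone and says nothing of how accurate either reaction energy is. The rule by the count of molecules, worked on this step, gives -9.6 kcal/mol where the calculation has -11.2 kcal/mol: 1.6 kcal/mol apart, inside that rule's margin of 2.1 kcal/mol. With the class's median, -27.7 kcal/mol plus 16.5 kcal/mol, the estimate for this step, -11.2 kcal/mol, meets the computed value to the tenth; here the class's rule comes nearer.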